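`Fc1ccc([C:4]#[N+:3][O-:7])cc1.COC[CH:1]=[CH2:9]`

I start with the ring of atoms in which the bonds change: C1, C4, N3, O7 and C9. At the saddle point these five reacting atoms form the ring. Let me place them in the molecules. One molecule is `Fc1ccc([C:4]#[N+:3][O-:7])cc1`. It holds the chain C4, N3, O7, and C4 carries the fluorophenyl group. N3 is drawn with a positive formal charge and O7 with a negative one. The other molecule is `COC[CH:1]=[CH2:9]`. C1 bears the methoxymethyl group. C9 is the methylene end.

Now I commit to the bonds. C4-C1 forms. O7-C9 forms. That makes two new bonds. C4-N3 is drawn triple in the reactant and double in `COC[C@H:1]1[C:4](c2ccc(F)cc2)=[N:3][O:7][CH2:9]1`. C1-C9 drops to a single bond. The fluorophenyl group and the methoxymethyl group end up on neighbouring ring carbons, C4 and C1. The formal charges are gone in the product as drawn.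

The geometries come next. The saddle point and the minima on both sides were optimised at B3LYP-D3(BJ)/def2-SVP in the gas phase. Every other level is a single point on those structures. What do I want to know? How high is the barrier at the geometry's own level? What does each other level make of this same saddle point? What is the share of the dispersion term? How does the reaction energy come out?

I need a convention for what comes next: energies are given in electronic energy at B3LYP-D3(BJ)/def2-SVP in the gas phase, unless something else is named, and a barrier is counted from the separated molecules.

Barriers first, all levels side by side: with the saddle point and the minima on both sides kept as optimised at B3LYP-D3(BJ)/def2-SVP, the barrier in electronic energy above the separated molecules in the gas phase comes to 8.7 kcal/mol at B3LYP-D3(BJ)/def2-SVP, 16.6 kcal/mol at B3LYP/def2-SVP, 9.3 kcal/mol at PBE0-D3(BJ)/def2-SVP, 12.3 kcal/mol at PBE0-D3(BJ)/def2-TZVP and 12.6 kcal/mol at ωB97X-D/def2-SVP.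

Now the reaction energies. For the geometry's own level I get a reaction energy of -44.6 kcal/mol in electronic energy between the separate, relaxed molecules of the two sides at B3LYP-D3(BJ)/def2-SVP in the gas phase. With the dispersion term left off, the calculation yields a reaction energy of -37.4 kcal/mol in electronic energy between the separate, relaxed molecules of the two sides at B3LYP/def2-SVP//B3LYP-D3(BJ)/def2-SVP in the gas phase. Next in line is a reaction energy of -51.2 kcal/mol in electronic energy between the separate, relaxed molecules of the two sides at PBE0-D3(BJ)/def2-SVP//B3LYP-D3(BJ)/def2-SVP in the gas phase. Then, with the other basis set, comes a reaction energy of -48.3 kcal/mol in electronic energy between the separate, relaxed molecules of the two sides at PBE0-D3(BJ)/def2-TZVP//B3LYP-D3(BJ)/def2-SVP in the gas phase. The remaining level has a reaction energy of -51.2 kcal/mol in electronic energy between the separate, relaxed molecules of the two sides at ωB97X-D/def2-SVP//B3LYP-D3(BJ)/def2-SVP in the gas phase.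

Now the shifts of the barrier against the geometry's own level. I take the dispersion term by itself: at B3LYP-D3(BJ)/def2-SVP, in electronic energy, the D3(BJ) dispersion term lowers the barrier, counted from the separated molecules, by 7.8 kcal/mol. Then I go through the levels in the same order. In electronic energy in the gas phase, the change from B3LYP-D3(BJ)/def2-SVP to PBE0-D3(BJ)/def2-SVP//B3LYP-D3(BJ)/def2-SVP moves the barrier, counted from the separated molecules, by 0.5 kcal/mol, which counts as about the same. In electronic energy in the gas phase, the change from B3LYP-D3(BJ)/def2-SVP to PBE0-D3(BJ)/def2-TZVP//B3LYP-D3(BJ)/def2-SVP raises the barrier, counted from the separated molecules, by 3.5 kcal/mol. In electronic energy in the gas phase, the change from B3LYP-D3(BJ)/def2-SVP to ωB97X-D/def2-SVP//B3LYP-D3(BJ)/def2-SVP raises the barrier, counted from the separated molecules, by 3.9 kcal/mol.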